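Here is the step I am stuck on, `CC(C)O[C:8](=[O:7])[CH:3]=[C:5]=[O:10].C=C[CH:2]=[O:1]>>C=C[C@@H:2]1[O:7][C:8](OC(C)C)=[CH:3][C:5](=[O:10])[O:1]1`: how far along its path does the saddle point lie, and does this step go with its class?

Two new bonds have to be made, O7-C2 and C5-O1, and none has to be broken outright. What gives way are three double bonds: O7-C8, C3-C5 and C2-O1 each drop to a single bond. C8-C3 rises to a double bond. The step drawn here, read from left to right, is a [4+2] cycloaddition of an alpha-oxoketene with a carbonyl compound to a 1,3-dioxin-4-one.

Let us read the partners one at a time. The alpha-oxoketene is `CC(C)O[C:8](=[O:7])[CH:3]=[C:5]=[O:10]`. Its chain runs from the ester carbon C8 through the carbon C3 to the ketene carbon C5. C8 carries the carbonyl oxygen O7 and an isopropoxy group, C3 carries one hydrogen, and C5 carries O10 by a double bond. The carbonyl compound is `C=C[CH:2]=[O:1]`, an aldehyde. Its carbon C2 carries one hydrogen and a vinyl group, and O1 is the aldehyde oxygen, joined to C2 by a double bond.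

Now follow the atoms. O7, the ester carbonyl oxygen, forms its new bond to the aldehyde carbon C2, and the aldehyde oxygen O1 forms its new bond to the ketene carbon C5. That joins the two partners at both ends, so a ring closes. The product is `C=C[C@H:2]1[O:1][C:5](=[O:10])[CH:3]=[C:8](OC(C)C)[O:7]1`. Its six-membered ring runs C2, O7, C8, C3, C5, O1 and back to C2.

Look once more at what each of these atoms bears in the product. C8 still bears the isopropoxy group, and its ring double bond goes to C3, which keeps its hydrogen. C2 bears the vinyl group and its hydrogen, it is a stereocentre as drawn, and it is joined to the two ring oxygens O1 and O7. C5 stands between C3 and O1 and still carries O10 as a carbonyl oxygen in the drawing. The vinyl group and the isopropoxy group stay as drawn on both sides.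

Counted from the complex of the two partners, the energies are electronic, at B3LYP-D3(BJ)/def2-SVP in the gas phase; how far a bond has come is measured by the share made of its change in Wiberg bond order from end to end of the path. This step's barrier is 8.2 kcal/mol and its reaction energy -8.8 kcal/mol. The saddle point has O7-C2 at 2.12 Å (bond order 0.20) and C5-O1 at 1.81 Å (bond order 0.41). On the mean the two forming bonds have come 33% of their way at the saddle point; the 136 steps of its class computed alike show a median of 24%, eight of ten between 19% and 32%: this step lies at the upper edge of that span, within a point of its end. Of these steps the half with a reaction energy of -22.6 kcal/mol or under has its saddle points at a median of 22%, the other half at 27%: in this class the bonds have come less far at the saddle points of the more downhill steps; this step is of the less downhill half. Three classes computed alike, in the order of their median reaction energies, each with that median and with the median of how far the bonds have come at its saddle points: 239 steps of the kind a loss of carbon dioxide from a dioxazolone to an isocyanate (the Lossen type): -46.1 kcal/mol, 45%; this step's own class, 136 steps: -22.6 kcal/mol, 24%; 83 steps of the kind a loss of dihydrogen from a cyclohexa-1,4-diene to an arene: -2.6 kcal/mol, 48%. A next step of this step's class has 8 points to allow for around the class's median: eight of ten or more of its steps keep within that; less far the more downhill that next step is.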